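A: Start from the drawing, `Oc1[cH:2][cH:5][cH:3][nH:8]1`. It is a five-membered ring with one nitrogen, N8, which bears a hydrogen. A hydroxyl group sits on the ring carbon between N8 and C2. C2 carries H2, C5 is the neighbour of C2, C3 comes next, and C3 is joined to N8.

B: And the product?

A: `OC1=[C-:2][CH2:5][CH+:3][NH:8]1`. C2-H2 breaks and C5-H2 forms, so H2 moves from one ring carbon to its neighbour. C5 ends up with two hydrogens. The drawing puts a negative formal charge on C2 and a positive one on C3, beside N8. The three reacting atoms C2, H2 and C5 make a three-membered ring at the transition state.

B: What would one expect from that alone?

A: The forecaster reasoned that the shift would destroy the cyclic conjugation of the ring and would lead to a charge-separated, costly product. It expected the transition state to stand close to the product for that reason. The forecaster pictured the hydrogen sliding over the carbon-carbon edge with both partial bonds present at once, so that the two bonds should change together. It expected a single event with no intermediate on the way. The forecaster thought that neither the hydroxyl group nor the nitrogen could make up for what the ring gives up, and it expected a very costly climb.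

B: Then walk the path. Conventions, please.

A: For all that comes, energies are given in electronic energy at B3LYP-D3(BJ)/def2-SVP in the gas phase, unless something else is named, and a barrier is counted from the minimum at the reactant end of the path. Also, the bond orders are of Wiberg's kind, in the IAO basis.

B: Where does H2 stand at a point near the reactant end?

A: Look at the two distances from H2 to its carbons: 29% into the stretch of the path in which the bonds change, the electronic energy at B3LYP-D3(BJ)/def2-SVP in the gas phase stands at 67.1 kcal/mol above the minimum at the reactant end of the path; C5-H2 is 1.45 Å long (bond order 0.20), C2-H2 is 1.20 Å long (0.69).

B: Where does the transition state lie?

A: The calculation finds that the transition state lies at 65% of the stretch of the path in which the bonds change. On its position: the blind forecast that the transition state would be late holds: judged by how far the bond changes have come, the transition state is late.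

B: How high is it?

A: The calculation gives a barrier of 79.9 kcal/mol in electronic energy above the minimum at the reactant end of the path at B3LYP-D3(BJ)/def2-SVP in the gas phase. On the same geometry it gives a barrier of 78.3 kcal/mol in electronic energy above the minimum at the reactant end of the path at ωB97M-V/def2-TZVP//B3LYP-D3(BJ)/def2-SVP in the gas phase. As for the estimate, the blind forecast of 72.0 kcal/mol for the barrier in electronic energy above the minimum at the reactant end of the path at B3LYP-D3(BJ)/def2-SVP in the gas phase came out 7.9 kcal/mol too low.

B: Which of the two bonds to H2 has come how far at the top?

A: By the bond orders, C2-H2 and C5-H2 are about equally far along at the transition state. On the sequence: the blind forecast that the two bonds would change together along the path is left without a verdict here.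

B: Is there any resting place between the two ends?

A: On the form of the path: the forecast that the path would run in one stage holds: the path runs in one stage.

B: Then finish at the product end. What holds H2 there, and what does the energy do beyond the top?

A: Look again at both carbons and at the energy: 100% into the stretch of the path in which the bonds change, the electronic energy at B3LYP-D3(BJ)/def2-SVP in the gas phase stands at 76.5 kcal/mol above the minimum at the reactant end of the path; C5-H2 is 1.12 Å long (bond order 0.84), C2-H2 is 1.97 Å long (0.04).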